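`C1COC([C:7]#[N+:4][S-:5])O1.C[C:3](CC(F)(F)F)=[O:1]`

What does a change on C7, from a propyl chain to a 1,3-dioxolan-2-yl ring, do to the barrier of this ring closure?

With the ring on board, the reaction is drawn as `C1COC([C:7]#[N+:4][S-:5])O1.C[C:3](CC(F)(F)F)=[O:1]>>C[C@:3]1(CC(F)(F)F)[S:5][N:4]=[C:7](C2OCCO2)[O:1]1`, and with the chain as `CCC[C:7]#[N+:4][S-:5].C[C:3](CC(F)(F)F)=[O:1]>>CCC[C:7]1=[N:4][S:5][C@@:3](C)(CC(F)(F)F)[O:1]1`. The ketone `C[C:3](=[O:1])CC(F)(F)F` is common to both, with a methyl group and a trifluoroethyl group on its carbonyl carbon C3. The other partner holds a three-atom unit of C7, N4 and S5, with a triple bond between C7 and N4, a positive charge on N4 and a negative charge on S5. Two bonds form: O1 of the ketone joins C7 as C7-O1, and S5 joins C3 as S5-C3. The carbonyl bond O1-C3 drops to a single bond, and the triple bond C7-N4 drops to a double bond. The new ring of the product `C[C@@]1(CC(F)(F)F)OC(C2OCCO2)=NS1` has five members: one oxygen, one sulfur, one nitrogen and two carbons.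

Now the change itself. The propyl group is a plain chain of three carbons. The 1,3-dioxolan-2-yl group is a five-membered ring with two oxygens, joined through the carbon between them. Either group stands directly on C7, an atom that picks up a new bond in this step. S5 lies at the other end of the unit, with N4 between it and C7.

Does the swap touch the barrier? Does it show in C7-O1, the bond on the changed carbon, or in S5-C3 at the other end? And where does the step end?

To put energies on this, unless something else is named, barriers are counted from the separated molecules and given in electronic energy, in the gas phase, at ωB97M-V/def2-TZVP//B3LYP-D3(BJ)/def2-SVP. Going from the propyl member to the 1,3-dioxolan-2-yl member lowers the barrier in electronic energy above the separated molecules at ωB97M-V/def2-TZVP//B3LYP-D3(BJ)/def2-SVP in the gas phase by 1.1 kcal/mol, from 3.4 kcal/mol to 2.3 kcal/mol.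

Next come the transition states, member by member. For the bonds at these points, bond orders are Wiberg bond orders in the IAO basis, at B3LYP-D3(BJ)/def2-SVP. In the calculation, the transition state is early in both members. Start with the bond on the changed carbon and read its partner beside it: the 1,3-dioxolan-2-yl member has 1.96 Å for C7-O1 and 2.55 Å for S5-C3 at the transition state of the 1,3-dioxolan-2-yl member, and the propyl member has 1.95 Å for C7-O1 and 2.49 Å for S5-C3 at the transition state of the propyl member. Setting the two side by side, the two members are about the same in the C7-O1 distance, the mean share of their change in bond order that the two forming bonds have made and the synchronicity, all at the transition state. At the other end of the unit, S5-C3 at the transition state of the 1,3-dioxolan-2-yl member, 2.55 Å, is longer than that bond at the transition state of the propyl member, 2.49 Å.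

Then the end of the step, where the reaction energy in electronic energy between the separate, relaxed molecules of the two sides at ωB97M-V/def2-TZVP//B3LYP-D3(BJ)/def2-SVP in the gas phase for the 1,3-dioxolan-2-yl member, -42.1 kcal/mol, is lower than that for the propyl member, -37.3 kcal/mol. A second pair of barriers goes beside the first: the barrier in electronic energy above the separated molecules at B3LYP-D3(BJ)/def2-SVP in the gas phase for the propyl member, -0.6 kcal/mol, is higher than that for the 1,3-dioxolan-2-yl member, -1.7 kcal/mol.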